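`CC(=O)C[CH2:7][C:9](=[O:5])[N-:4][N+:8](C)(C)C`

On the left, N4 carries the negative charge and sits between two neighbours: N8, which bears three methyl groups and a positive charge, and the carbonyl carbon C9. C9 holds O5 and is joined to the methylene carbon C7, whose chain ends in a methyl ketone. The step as drawn is `CC(=O)C[CH2:7][C:9](=[O:5])[N-:4][N+:8](C)(C)C>>CC(=O)C[CH2:7][N:4]=[C:9]=[O:5].C[N:8](C)C`. As drawn, from left to right, this step is a Curtius-type rearrangement of an N-acyl aminimide, the carbon group passing from the acyl carbon to nitrogen as the tertiary amine leaves. Setting the two sides against each other, C7-N4 forms, C7-C9 breaks and N4-N8 breaks, while C9-N4 rises to a double bond. N8 departs with its methyl groups as `CN(C)C`, and the chain ends up in `CC(=O)CCN=C=O`.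

Does the path stop at an intermediate on the way? Of the two breaking bonds, which goes ahead? How far has each bond come at the top of the climb, and how high is that climb?

In the calculation, the path has a single stage. The two bonds that have to break start with C7-C9 at 1.53 Å at the reactant end of the path and N4-N8 at 1.47 Å. The optimised transition state has lengths of 2.01 Å for C7-N4 and 1.78 Å for C7-C9 and 2.24 Å for N4-N8 at the transition state, and it shows a single imaginary frequency of 557i cm-1.

A word on the yardstick for bonds and atoms: the bond orders are of Wiberg's kind, in the IAO basis and the charges are IAO charges, at B3LYP-D3(BJ)/def2-SVP. C7-N4 has made 34% of its change in bond order at the transition state, while C7-C9 has made 48% of its change in bond order and N4-N8 has made 76% of its change in bond order. As for the sequence, along the path N4-N8 changes before C7-C9, and along the path C7-N4 lags behind N4-N8. The three forming and breaking bonds have made 53% of their change in bond order on average at the transition state, and the transition state is central.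

What happens to the charge on the two nitrogens as they part? The reactant has 0.17 e on N8 at the reactant end of the path and -0.47 e on N4. The transition state has -0.13 e on N8 at the transition state and -0.32 e on N4.

Now for the height of the climb. Here, unless the sentence names something else, read every energy as free energy (low modes after Grimme, 1 atm) at B3LYP-D3(BJ)/def2-TZVP on geometries from B3LYP-D3(BJ)/def2-SVP in the gas phase and every barrier as measured from the minimum at the reactant end of the path. The calculation arrives at a barrier that comes to 25.5 kcal/mol in free energy (low modes after Grimme, 1 atm) above the minimum at the reactant end of the path at B3LYP-D3(BJ)/def2-TZVP//B3LYP-D3(BJ)/def2-SVP in the gas phase. The step closes with a reaction energy that comes to -29.7 kcal/mol in free energy (low modes after Grimme, 1 atm) between the minima at the two ends of the path at B3LYP-D3(BJ)/def2-TZVP//B3LYP-D3(BJ)/def2-SVP in the gas phase.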